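Both paths start from the same two molecules, and I begin there. One is `C/[N+:7]([CH2-:1])=[CH:4]/C`. I read it atom by atom. C1 is a methylene end with a formal negative charge. N7 has a formal positive charge and carries a methyl group. C4 is double-bonded to N7 and carries a methyl group and one hydrogen. That gives me a chain of three atoms, C1, N7 and C4, with two reactive ends. The other molecule is `CCC[C:6]#[C:3]C`. Its triple bond joins C3 and C6. C3 carries a methyl group and C6 carries a propyl chain.

What do the two paths have in common? Each joins the two ends of the chain to the two carbons of the triple bond. A ring of five atoms closes, made of C1, N7, C4, C3 and C6. The C4-N7 double bond drops to a single bond. C3-C6 goes from a triple bond to a double bond inside the ring. I fix that as common ground.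

The fork lies in which end meets which carbon. I write path 2 out in full: `C/[N+:7]([CH2-:1])=[CH:4]/C.CCC[C:6]#[C:3]C>>CCC[C:6]1=[C:3](C)[CH2:1][N:7](C)[C@H:4]1C`. Here C4-C6 forms and C1-C3 forms. In `CCC[C:6]1=[C:3](C)[CH2:1][N:7](C)[C@H:4]1C`, the carbon with the propyl chain is bonded to C4, and the carbon with the methyl group is bonded to the methylene C1. Path 1 swaps the partners and leads to `CCC[C:6]1=[C:3](C)[C@H:4](C)[N:7](C)[CH2:1]1`. There C4-C3 forms and C1-C6 forms. The methyl-bearing C3 now sits beside C4, and the propyl-bearing C6 sits beside C1. The two products are isomers, and the bonds that differ are clear.

That leaves me three questions. How far have the new bonds come at each transition state? How high is each barrier? Does anything at the transition state set the two paths apart?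

I need a yardstick for the first question: the bond orders are of Wiberg's kind, in the IAO basis, at B3LYP-D3(BJ)/def2-SVP. I start with path 2 and its two new bonds. C4-C6 stands at 21% of its change in bond order at the transition state of path 2, and C1-C3 stands at 22% of its change in bond order. Does one of the pair get out in front here? At the transition state of path 2, C1-C3 and C4-C6 are about equally far along.

Now I do the same for path 1, with its swapped partners. C4-C3 stands at 21% of its change in bond order at the transition state of path 1, and C1-C6 stands at 22% of its change in bond order. I ask the same question of this pair. At the transition state of path 1, C1-C6 and C4-C3 are about equally far along. Where do these saddle points stand along their paths? The transition state is early in both paths.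

Next come the heights, and I need the ground rules for them: unless something else is named, barriers are counted from the separated molecules and given in electronic energy, in the gas phase, at ωB97M-V/def2-TZVP//B3LYP-D3(BJ)/def2-SVP. Both paths start from the same pair of molecules, and I can set them side by side directly. In the calculation, the barrier in electronic energy above the separated molecules at ωB97M-V/def2-TZVP//B3LYP-D3(BJ)/def2-SVP in the gas phase on path 2, 4.7 kcal/mol, and that on path 1, 4.8 kcal/mol, are about the same.

How wide is the gap between them? The barrier in electronic energy above the separated molecules at ωB97M-V/def2-TZVP//B3LYP-D3(BJ)/def2-SVP in the gas phase of path 1 and that of path 2 lie 0.1 kcal/mol apart, which counts as about the same. I have to commit to a verdict now. Path 2 and path 1 lie too close to name a winner.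

Back to what differs. Path 2 puts the propyl-bearing carbon on C4, and path 1 puts the methyl-bearing carbon there. Does that swap show in how the bonds develop at the saddle points? The two paths are about the same in the mean share of their change in bond order that the two forming bonds have made and the synchronicity, all at the transition state.

I turn to the far end of each path, the two isomeric rings. What does each product come to, measured against the starting pair? The reaction energy in electronic energy between the separate, relaxed molecules of the two sides at ωB97M-V/def2-TZVP//B3LYP-D3(BJ)/def2-SVP in the gas phase on path 2, -83.2 kcal/mol, and that on path 1, -83.5 kcal/mol, are about the same.

One check remains: the barriers from the method that produced the geometries. Here the barrier in electronic energy above the separated molecules at B3LYP-D3(BJ)/def2-SVP in the gas phase on path 2, 1.9 kcal/mol, and that on path 1, 2.0 kcal/mol, are about the same.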